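A: Start with `N[N:5]1[NH:7][CH2:6][CH2:3][CH2:9]1`. It is a saturated five-membered ring of N5, N7, C6, C3 and C9. N5 carries an exocyclic amino group, N7 carries one hydrogen, and the three carbons are plain methylene groups.

B: And the products?

A: `[NH2+]=[N+:5]([NH-:7])[CH2-:9]` and `[CH2:6]=[CH2:3]`. C9-C3 breaks and C6-N7 breaks. C6-C3, drawn single in the ring, rises to a double bond in the two-carbon fragment. What remains is a three-atom piece centred on N5, drawn with formal negative charges on N7 and C9 and a positive one on N5; the bond from N5 to the exocyclic amino nitrogen rises from single to double, and that nitrogen is drawn positive too.

B: So the five ring atoms are also the five reacting atoms. What would one say from the drawing alone?

A: A forecaster who saw only the structures reasoned that nothing in the reactant helps the cleavage. It thought the charge-separated fragment poorly stabilised, so the product side should lie high above the reactant. From that the forecaster inferred that the transition state would be late. The forecaster expected a high barrier for the same reason.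

B: And the two breaking bonds? They are of different kinds.

A: The forecaster judged the carbon-nitrogen bond to be the weaker and more polar of the two. It reasoned that stretching this bond first would let N7 and N5 begin to arrange the developing charges. C6-N7 was therefore expected to change before C9-C3. The forecaster still expected a single transition state with no intermediate, so that the path would run in one stage.

B: Then let us walk the path. Conventions before anything else.

A: For the energies, the level is B3LYP-D3(BJ)/def2-SVP in the gas phase and the energies are given in electronic energy, unless something else is named; a barrier is counted from the minimum at the reactant end of the path. For the bonds, the charges are IAO charges and the bond orders are of Wiberg's kind, in the IAO basis.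

B: Where do the two ring bonds stand at the reactant end of the stretch?

A: The calculation gives a point there: 3% into the stretch of the path in which the bonds change, the electronic energy at B3LYP-D3(BJ)/def2-SVP in the gas phase stands at 9.6 kcal/mol above the minimum at the reactant end of the path; C9-C3 is 1.64 Å long (bond order 0.94), C6-N7 is 1.68 Å long (0.91).

B: Next I want the top of the path, located on that same scale.

A: According to the calculation, the transition state lies at 54% of the stretch of the path in which the bonds change. On its character: the blind forecast that the transition state would be late holds: judged by how far the bond changes have come, the transition state is late.

B: How high is it?

A: The calculation gives a barrier of 50.8 kcal/mol in electronic energy above the minimum at the reactant end of the path at B3LYP-D3(BJ)/def2-SVP in the gas phase. On the same geometry it gives a barrier of 58.6 kcal/mol in electronic energy above the minimum at the reactant end of the path at ωB97M-V/def2-TZVP//B3LYP-D3(BJ)/def2-SVP in the gas phase.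

B: And the estimate made beforehand?

A: On the height: the blind forecast of 52.0 kcal/mol for the barrier in electronic energy above the minimum at the reactant end of the path at B3LYP-D3(BJ)/def2-SVP in the gas phase came out 1.2 kcal/mol too high, which counts as a hit.

B: Now look beyond the top, at the same two distances and at the energy on the product side.

A: The calculation places a point there: 74% into the stretch of the path in which the bonds change, the electronic energy at B3LYP-D3(BJ)/def2-SVP in the gas phase stands at 48.4 kcal/mol above the minimum at the reactant end of the path; C9-C3 is 2.63 Å long (bond order 0.13), C6-N7 is 2.52 Å long (0.14).

B: Is there any stop on the way?

A: On the shape of the path: the blind forecast that the path would run in one stage holds: the path runs in one stage.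

B: That leaves the sequence of the two cleavages. What does the calculation say at the top?

A: There, C6-N7 and C9-C3 are about equally far along at the transition state.

B: And along the stretch?

A: The calculation finds that C6-N7 is half changed at 40% of the stretch of the path in which the bonds change, and C9-C3 is half changed at 42% of that stretch.

B: So, on the sequence?

A: On the sequence: the blind forecast that C6-N7 would change before C9-C3 along the path stays open: the calculation does not settle it.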